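What has to happen to the bonds in this step, and how far does its barrier depend on the kind of calculation?

The bonds to make and to break stand in the labels of the reaction as drawn: `[H]/N=[C:7](\[C:2](N)=O)[NH:1][C:3](=O)N=C>>C=N[C:3](=O)[C:2](N)=O.N=[C:7]=[NH:1]`. The class of this step gathers steps that start from one molecule, drawn from two public data sets and recomputed alike, in each of which, as here, a carbon-carbon bond forms, a carbon-carbon bond breaks, a carbon-nitrogen bond breaks and a carbon-nitrogen single bond becomes a double bond. Membership goes by the changing bonds and by which of them share an atom, not by what else the molecule bears; the largest member has 10 non-hydrogen atoms.

C3-C2 is the bond to make, and C2-C7 and N1-C3 are the bonds to break, while N1-C7 rises to a double bond, all in the same step. The reactant is an open chain with no ring. C7 is the carbon of an amidine unit: it bears N1, C2 and a doubly bonded nitrogen that carries one hydrogen. C2 is the carbonyl carbon of a primary amide group: one oxygen, one amino group, and C7. N1 carries one hydrogen and links C7 to C3. C3 is a second carbonyl carbon, and besides N1 it bears a nitrogen that is doubly bonded to a methylene end. C2, C7, N1 and C3 stand in a row along the chain, so the new bond joins the two ends of that row. At the saddle point these four reacting atoms form a ring of four atoms. One molecule gives two. In one product C3-C2 joins two carbonyl carbons directly. The other product is carbodiimide, where C7 bears two carbon-nitrogen double bonds and N1 bears C7 and one hydrogen.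

Electronic energies in the gas phase, barriers from the minimum at the reactant end of the path; both levels on geometries from B3LYP-D3(BJ)/def2-SVP. At M06-2X/def2-TZVP this step's barrier is 87.2 kcal/mol, at ωB97M-V/def2-TZVP 88.6 kcal/mol: a move by +1.4 kcal/mol. Eight of ten of the 162 steps of its class computed alike show a move between -1.4 kcal/mol and +1.0 kcal/mol, with a median of -0.3 kcal/mol: this step lies over the upper end of that span. A small median move, -0.3 kcal/mol: the allowance is what to mind; take the barrier at M06-2X/def2-TZVP of a next step computed alike and add the median of its class; the barrier at ωB97M-V/def2-TZVP should lie within 1.3 kcal/mol of that: in the class itself that held for eight of ten or more of the steps. This step's own two misses: 1.4 kcal/mol with nothing added, 1.7 kcal/mol with the median added (86.9 kcal/mol against 88.6 kcal/mol); the second is outside the allowance; here the barrier at M06-2X/def2-TZVP taken as it is lies nearer than the sum. This step belongs to the 162 steps counted.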